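You asked me what happens to the barrier for losing the nitrogen molecule when the only thing that changes is one group on the benzene ring.

Which quantity, then, moves along with that barrier from one member of the series to the next, when every change sits outside the ring that opens?

Let us begin with what all twelve members share. Take the phenyl member, `C[c:1]1[n:5][n:8][n:6](-c2ccc(-c3ccccc3)cc2)[n:7]1>>C[C:1]#[N+:7][N-:6]c1ccc(-c2ccccc2)cc1.[N:5]#[N:8]`. Its reactant, `C[c:1]1[n:5][n:8][n:6](-c2ccc(-c3ccccc3)cc2)[n:7]1`, has a five-membered ring made of one carbon and four nitrogens, joined in the order C1, N5, N8, N6, N7 and back to C1. C1 carries a methyl group, and N6 carries the benzene ring. Two bonds break in every member: C1-N5 and N6-N8. The part of the ring that holds N5 and N8 leaves as a nitrogen molecule, with a triple bond between those two atoms. What stays behind is an open chain: C1 with its methyl group, then N7, then N6 with the benzene ring. It is drawn with a triple bond C1-N7, a positive charge on N7 and a negative charge on N6, as in `CC#[N+][N-]c1ccc(-c2ccccc2)cc1`.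

What differs, then? Each member has its group at the same place: on the benzene ring, at the carbon opposite the one bonded to N6. None of the varied atoms belongs to the five-membered ring, and the whole benzene ring stands between the group and N6. The five ring atoms have the same direct neighbours in all twelve.

As drawn, the twelve fall into three sets, by the atom through which the group is attached. Three are joined through a saturated carbon: acetoxymethyl, cyclobutyl and difluoromethyl. Seven are joined through a carbon of a second ring: phenyl, 2-fluorophenyl, 3-fluorophenyl, 4-fluorophenyl, 3-chlorophenyl, pentafluorophenyl, and 3-furyl, whose ring has five members and holds an oxygen. Two are joined through oxygen: isopropoxy, `Cc1nnn(-c2ccc(OC(C)C)cc2)n1`, and trifluoromethoxy, `Cc1nnn(-c2ccc(OC(F)(F)F)cc2)n1`. Among the seven, the three members with one fluorine differ only in where it stands on the outer ring: beside the link between the two rings, one carbon on, or directly opposite. Pentafluorophenyl has fluorine on every free carbon of that ring.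

Let us leave the barriers for a moment and look at the two ends of the path. How much energy separates the ring compound from the open chain and the nitrogen molecule, member by member? Now the energies, and how they are counted: unless something else is named, an energy here is an electronic energy at ωB97M-V/def2-TZVP on geometries from B3LYP-D3(BJ)/def2-SVP in the gas phase, and a barrier is counted from the minimum at the reactant end of the path.

The calculation gives a reaction energy of 19.8 kcal/mol in electronic energy between the minima at the two ends of the path at ωB97M-V/def2-TZVP//B3LYP-D3(BJ)/def2-SVP in the gas phase for the acetoxymethyl member. Next stands a reaction energy of 19.9 kcal/mol in electronic energy between the minima at the two ends of the path at ωB97M-V/def2-TZVP//B3LYP-D3(BJ)/def2-SVP in the gas phase for the 3-chlorophenyl member. A saturated four-membered ring in that place brings a reaction energy of 21.5 kcal/mol in electronic energy between the minima at the two ends of the path at ωB97M-V/def2-TZVP//B3LYP-D3(BJ)/def2-SVP in the gas phase for the cyclobutyl member. A fluorine beside the link between the two rings comes with a reaction energy of 20.1 kcal/mol in electronic energy between the minima at the two ends of the path at ωB97M-V/def2-TZVP//B3LYP-D3(BJ)/def2-SVP in the gas phase for the 2-fluorophenyl member. Two fluorines on one saturated carbon give a reaction energy of 18.9 kcal/mol in electronic energy between the minima at the two ends of the path at ωB97M-V/def2-TZVP//B3LYP-D3(BJ)/def2-SVP in the gas phase for the difluoromethyl member. The outer ring with five fluorines shows a reaction energy of 18.9 kcal/mol in electronic energy between the minima at the two ends of the path at ωB97M-V/def2-TZVP//B3LYP-D3(BJ)/def2-SVP in the gas phase for the pentafluorophenyl member. With plain phenyl as the group we have a reaction energy of 20.5 kcal/mol in electronic energy between the minima at the two ends of the path at ωB97M-V/def2-TZVP//B3LYP-D3(BJ)/def2-SVP in the gas phase for the phenyl member. The ring that holds an oxygen gives a reaction energy of 20.5 kcal/mol in electronic energy between the minima at the two ends of the path at ωB97M-V/def2-TZVP//B3LYP-D3(BJ)/def2-SVP in the gas phase for the 3-furyl member. One fluorine opposite the link gives a reaction energy of 20.3 kcal/mol in electronic energy between the minima at the two ends of the path at ωB97M-V/def2-TZVP//B3LYP-D3(BJ)/def2-SVP in the gas phase for the 4-fluorophenyl member. One carbon on from the position beside the link, the fluorine comes with a reaction energy of 20.0 kcal/mol in electronic energy between the minima at the two ends of the path at ωB97M-V/def2-TZVP//B3LYP-D3(BJ)/def2-SVP in the gas phase for the 3-fluorophenyl member. Of the two groups joined through oxygen, the fluorinated one has a reaction energy of 19.2 kcal/mol in electronic energy between the minima at the two ends of the path at ωB97M-V/def2-TZVP//B3LYP-D3(BJ)/def2-SVP in the gas phase for the trifluoromethoxy member. The other one has a reaction energy of 22.5 kcal/mol in electronic energy between the minima at the two ends of the path at ωB97M-V/def2-TZVP//B3LYP-D3(BJ)/def2-SVP in the gas phase for the isopropoxy member.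

Twelve values now stand side by side, and the barrier can be set against them. Across the series the barrier in electronic energy above the minimum at the reactant end of the path at ωB97M-V/def2-TZVP//B3LYP-D3(BJ)/def2-SVP in the gas phase goes up as the reaction energy in electronic energy between the minima at the two ends of the path at ωB97M-V/def2-TZVP//B3LYP-D3(BJ)/def2-SVP in the gas phase goes up. A line through the 12 members gives the barrier in electronic energy above the minimum at the reactant end of the path at ωB97M-V/def2-TZVP//B3LYP-D3(BJ)/def2-SVP in the gas phase a slope of 0.6 kcal/mol per kcal/mol against the reaction energy in electronic energy between the minima at the two ends of the path at ωB97M-V/def2-TZVP//B3LYP-D3(BJ)/def2-SVP in the gas phase, with r squared 0.98 and a scatter of 0.1 kcal/mol.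

How good a forecast does such a line make for a member left out of it? In the calculation, a line against the reaction energy in electronic energy between the minima at the two ends of the path at ωB97M-V/def2-TZVP//B3LYP-D3(BJ)/def2-SVP in the gas phase that was fitted without the isopropoxy member puts the barrier in electronic energy above the minimum at the reactant end of the path at ωB97M-V/def2-TZVP//B3LYP-D3(BJ)/def2-SVP in the gas phase of that member at 48.2 kcal/mol, which came out 0.2 kcal/mol too high.

Now the barriers of all the members, taken pair by pair. The barrier in electronic energy above the minimum at the reactant end of the path at ωB97M-V/def2-TZVP//B3LYP-D3(BJ)/def2-SVP in the gas phase for the acetoxymethyl member, 46.5 kcal/mol, and that for the 3-chlorophenyl member, 46.5 kcal/mol, are about the same. Turning to a saturated ring and a fluorine beside the link, the barrier in electronic energy above the minimum at the reactant end of the path at ωB97M-V/def2-TZVP//B3LYP-D3(BJ)/def2-SVP in the gas phase for the cyclobutyl member, 47.4 kcal/mol, and that for the 2-fluorophenyl member, 46.7 kcal/mol, are about the same. For the groups with fluorine on a saturated carbon and on every free ring carbon, the barrier in electronic energy above the minimum at the reactant end of the path at ωB97M-V/def2-TZVP//B3LYP-D3(BJ)/def2-SVP in the gas phase for the difluoromethyl member, 45.8 kcal/mol, and that for the pentafluorophenyl member, 45.8 kcal/mol, are about the same. With plain phenyl and the ring that holds an oxygen, the barrier in electronic energy above the minimum at the reactant end of the path at ωB97M-V/def2-TZVP//B3LYP-D3(BJ)/def2-SVP in the gas phase for the phenyl member, 46.9 kcal/mol, and that for the 3-furyl member, 46.9 kcal/mol, are about the same. The two remaining members with one fluorine make a pair of their own: the barrier in electronic energy above the minimum at the reactant end of the path at ωB97M-V/def2-TZVP//B3LYP-D3(BJ)/def2-SVP in the gas phase for the 4-fluorophenyl member, 46.8 kcal/mol, and that for the 3-fluorophenyl member, 46.5 kcal/mol, are about the same. That leaves the two groups joined through oxygen, where the barrier in electronic energy above the minimum at the reactant end of the path at ωB97M-V/def2-TZVP//B3LYP-D3(BJ)/def2-SVP in the gas phase for the isopropoxy member, 48.0 kcal/mol, is higher than that for the trifluoromethoxy member, 45.8 kcal/mol. The series as a whole covers a range of 2.2 kcal/mol between the lowest and the highest value of the barrier in electronic energy above the minimum at the reactant end of the path at ωB97M-V/def2-TZVP//B3LYP-D3(BJ)/def2-SVP in the gas phase in the series.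

Does the reaction energy go along with the barrier here?

Among the twelve members, in every pair that differs in both, the lower barrier in electronic energy above the minimum at the reactant end of the path at ωB97M-V/def2-TZVP//B3LYP-D3(BJ)/def2-SVP in the gas phase goes with the lower reaction energy between the minima at the two ends of the path.

Now the opening ring at the transition state. By bond order is meant the Wiberg bond order in the IAO basis, by charge the IAO charge, at B3LYP-D3(BJ)/def2-SVP. How far have the two breaking bonds come with plain phenyl as the group? Here C1-N5 has made 60% of its change in bond order at the transition state of the phenyl member, and N6-N8 has made 76% of its change in bond order. For comparison, C1-N5 has made 60% of its change in bond order at the transition state of the isopropoxy member, and N6-N8 has made 77% of its change in bond order. The transition state is late in all twelve members.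

What about the charge on C1, the atom that keeps the methyl group? Side by side, the calculation has a charge of 0.11 e on C1 at the transition state of the isopropoxy member, a charge of 0.12 e on C1 at the transition state of the cyclobutyl member and a charge of 0.13 e on C1 at the transition state of the phenyl member.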